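`C1CC1[N+:9](=[CH2:1])[O-:4].C[C:5](C)=[CH:2][N+](=O)[O-]`

Study notes, one step, reading the drawing before anything else. In the first molecule N9 carries a cyclopropyl group and is bonded to the methylene carbon C1 and to the oxygen O4; N9 has the formal plus charge and O4 the formal minus. In the second molecule a double bond joins C2 and C5, the nitro group sits on C2 next to one hydrogen, and C5 carries two methyl groups. The drawn step is `C1CC1[N+:9](=[CH2:1])[O-:4].C[C:5](C)=[CH:2][N+](=O)[O-]>>C[C:5]1(C)[CH2:1][N:9](C2CC2)[O:4][C@H:2]1[N+](=O)[O-]`. As drawn, from left to right, this step is a 1,3-dipolar cycloaddition of a nitrone to an alkene. Partner A is `[CH2:1]=[N+:9]([O-:4])C1CC1`, which bears C1, O4 and N9, and partner B is `C[C:5](C)=[CH:2][N+](=O)[O-]`, which bears C2 and C5.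

Bookkeeping from the drawing: two bonds form, C1-C5 and O4-C2, and a ring of five atoms closes. C1-N9 drops to a single bond, and so does C5-C2. In the product, C5 still has both methyl groups, C2 still has the nitro group, and N9 keeps the cyclopropyl group.

From the structures one would expect C1-C5 to carry the bonding. The forecaster reasoned that the nitro group would polarise the alkene and make C5 the electrophilic site. It expected the carbon end C1 to reach for C5. The forecaster mistakenly thought the oxygen end a poorer nucleophile, though in a nitrone the oxygen is the more nucleophilic end, and from that premise it reasoned that the bond to C2 would trail. The forecaster argued that the two methyl groups on C5 would stretch that distance somewhat. It expected them to raise the barrier too, because C5 would have to pyramidalize while carrying them. The forecaster guessed a figure for the barrier and for each forming length, and it expected C1-C5 to be the more advanced bond.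

Now the saddle point. The optimised structure has C1-C5 at 1.96 Å and O4-C2 at 2.27 Å at the transition state. The forecast of 2.15 Å for C1-C5 turned out 0.19 Å too long. For the carbon-oxygen contact, the forecast of 2.45 Å for O4-C2 turned out 0.18 Å too long.

Lengths alone leave the two bonds hard to compare, so I need a convention: charges are IAO charges and bond orders are Wiberg bond orders in the IAO basis, at B3LYP-D3(BJ)/def2-SVP. C1-C5 has covered 54% of the way to its product bond order at the transition state, while O4-C2 has covered 25% of the way to its product bond order. Along the path O4-C2 lags behind C1-C5. On the sequence, the blind forecast that C1-C5 would be further along than O4-C2 at the transition state holds: at the transition state, C1-C5 is further along than O4-C2. Where does this point lie between the two ends? On average the two forming bonds stand at 40% of their change in bond order at the transition state, and this is an early transition state. The path has a single stage.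

Which partner gives electrons? Partner A has given up 0.13 e of charge at the transition state, and partner B has taken up 0.13 e of charge at the transition state.

From here on, energies are given in electronic energy at ωB97M-V/def2-TZVP//B3LYP-D3(BJ)/def2-SVP in the gas phase and a barrier is counted from the separated molecules, unless something else is named. What does it cost to bend each partner into shape? The electronic distortion energy of partner B at B3LYP-D3(BJ)/def2-SVP in the gas phase, 16.8 kcal/mol, is larger than that of partner A, 14.2 kcal/mol. The 14.2 kcal/mol of electronic energy to distort partner A, the 16.8 kcal/mol of electronic energy to distort partner B and the electronic interaction energy of -23.3 kcal/mol between them add up to the barrier of 7.7 kcal/mol in electronic energy above the separated molecules at B3LYP-D3(BJ)/def2-SVP in the gas phase.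

How high is the climb for the reference energies of these notes? The calculation arrives at a 14.9 kcal/mol barrier in electronic energy above the separated molecules at ωB97M-V/def2-TZVP//B3LYP-D3(BJ)/def2-SVP in the gas phase. The blind forecast of 14.0 kcal/mol for the barrier in electronic energy above the separated molecules at ωB97M-V/def2-TZVP//B3LYP-D3(BJ)/def2-SVP in the gas phase turned out 0.9 kcal/mol too low, which counts as a hit. The step closes with a -38.7 kcal/mol reaction energy in electronic energy between the separate, relaxed molecules of the two sides at ωB97M-V/def2-TZVP//B3LYP-D3(BJ)/def2-SVP in the gas phase. The transition state computed for this step is the endo one; the exo one lies lower in energy.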